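A: Start from the drawing, `C/[CH:7]=[CH:9]/[CH2:1][O:4]/[CH:3]=[CH:6]/C(F)(F)F`. An oxygen, O4, links an allyl arm to a vinyl arm. C7 carries a methyl group, and C6 carries the trifluoromethyl group.
B: Which bonds must change to reach `C[C@H:7]([CH:9]=[CH2:1])[C@@H:6](C(F)(F)F)[CH:3]=[O:4]`?
A: C6-C7 forms and O4-C1 breaks. C3-O4 rises to a double bond, and C1-C9 rises to a double bond. C6-C3 drops to a single bond, and C9-C7 drops to a single bond. The reacting atoms form a ring of six atoms at the saddle point, in a boat shape.
B: How high would one put it from the structures alone?
A: The forecaster reasoned that stretching the carbon-oxygen bond while the termini approach would carry the intrinsic cost. It thought a boat should cost more than a chair through poorer orbital alignment. The forecaster argued that substituents on both bond-forming carbons would add to this, and that the trifluoromethyl group would weaken the developing interaction.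
B: And the reaction energy?
A: The forecaster expected a release of energy, since the new carbonyl pi bond was thought to be stronger than the alkene pi bond given up. Lost conjugation with oxygen was expected to be a small penalty.
B: State the convention.
A: Here barriers are counted from the reactant at its lowest located minimum; unless something else is named they are given in electronic energy, in the gas phase, at ωB97M-V/def2-TZVP//B3LYP-D3(BJ)/def2-SVP. The saddle point then stands at a barrier in electronic energy above the reactant at its lowest located minimum at ωB97M-V/def2-TZVP//B3LYP-D3(BJ)/def2-SVP in the gas phase that comes to 36.7 kcal/mol.
B: On that height, the blind forecast of 34.0 kcal/mol for the barrier in electronic energy above the reactant at its lowest located minimum at ωB97M-V/def2-TZVP//B3LYP-D3(BJ)/def2-SVP in the gas phase came out 2.7 kcal/mol too low.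
A: Now the other kinds of energy. Going from electronic energy to electronic energy with zero-point energy at B3LYP-D3(BJ)/def2-SVP in the gas phase lowers the barrier, counted from the reactant at its lowest located minimum, by 1.8 kcal/mol. Next, going from electronic energy to enthalpy at B3LYP-D3(BJ)/def2-SVP in the gas phase lowers the barrier, counted from the reactant at its lowest located minimum, by 2.2 kcal/mol.
B: What does the free energy do?
A: Going from electronic energy to free energy (harmonic, 1 atm) at B3LYP-D3(BJ)/def2-SVP in the gas phase moves the barrier, counted from the reactant at its lowest located minimum, by 0.4 kcal/mol, which counts as about the same.
B: What is the treatment of low modes after Grimme?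
A: Each vibration's entropy is placed between that of a harmonic oscillator and that of a free rotor, closer to the rotor the softer the vibration, while zero-point energy and enthalpy stay harmonic.
B: With it one finds a barrier in free energy (low modes after Grimme, 1 atm) above the reactant at its lowest located minimum at ωB97M-V/def2-TZVP//B3LYP-D3(BJ)/def2-SVP in the gas phase that comes to 35.7 kcal/mol.
A: With the other standard state, the harmonic treatment yields a barrier in free energy (harmonic, 1 M) above the reactant at its lowest located minimum at ωB97M-V/def2-TZVP//B3LYP-D3(BJ)/def2-SVP in the gas phase that comes to 36.3 kcal/mol.
B: Between the two sides the computed value is a reaction energy in electronic energy between the separate, relaxed molecules of the two sides at ωB97M-V/def2-TZVP//B3LYP-D3(BJ)/def2-SVP in the gas phase that comes to -11.6 kcal/mol.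
A: The blind forecast of -18.0 kcal/mol for the reaction energy in electronic energy between the separate, relaxed molecules of the two sides at ωB97M-V/def2-TZVP//B3LYP-D3(BJ)/def2-SVP in the gas phase came out 6.4 kcal/mol too low.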